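`CC(=O)[C:3](C)=[N+:1]=[N-:9].[CH2:5]=[CH2:4]>>CC(=O)[C@@:3]1(C)[N:1]=[N:9][CH2:4][CH2:5]1`

`C[C:3](c1ccccc1)=[N+:1]=[N-:9].[CH2:5]=[CH2:4]>>C[C@:3]1(c2ccccc2)[N:1]=[N:9][CH2:4][CH2:5]1`

One class holds both reactions shown: taken from left to right as drawn, either one is a 1,3-dipolar cycloaddition of a diazo compound to an alkene.

The single change between the two structures is the group on C3: an acetyl group in the acetyl member, a phenyl group in the phenyl member. On the left-hand side of each reaction stand two separate molecules, a diazo compound and ethene. In the diazo compound, C3 is doubly bonded to N1, and N1 is doubly bonded to the terminal N9, with a formal positive charge on N1 and a formal negative charge on N9. Ethene consists of the methylene carbons C5 and C4, joined by a double bond. On the right-hand side of each reaction stands one molecule, with a ring of five atoms in the sequence C3, N1, N9, C4, C5, and neither nitrogen carries a formal charge. The right-hand side has two bonds that the left-hand side lacks: C3-C5 and N9-C4. C3-N1 drops to a single bond, and C5-C4 drops to a single bond. The changed group is bonded directly to C3 on both sides, so it stands on an atom whose bonds change. In the acetyl member, its carbonyl carbon makes that bond; in the phenyl member, one ring carbon does.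

What is compared throughout is the reaction energy at B3LYP-D3(BJ)/def2-SVP in the gas phase; reactants and products keep the structures optimised at B3LYP-D3(BJ)/def2-SVP, where their harmonic frequencies are computed as well; which member has the lower, that is the more negative, reaction energy is said only for differences above 1.0 kcal/mol; either member's reaction energy is a difference between the separate, relaxed molecules of the two sides: right-hand side less left-hand side; the zero-point-corrected energy of a molecule is its electronic energy together with what its harmonic vibrations hold at absolute zero. In electronic energy the reaction energy of the acetyl member is -27.4 kcal/mol and that of the phenyl member -31.1 kcal/mol; the two differ by 3.7 kcal/mol, with the phenyl member the lower. The acetyl member has a reaction energy of -22.3 kcal/mol in the zero-point-corrected energy, the phenyl member one of -26.1 kcal/mol; the two differ by 3.8 kcal/mol, with the phenyl member the lower. On paper, the phenyl member's reaction forwards and the acetyl member's backwards add up to an exchange, whose energy is the phenyl member's reaction energy less the acetyl member's. As the kind of energy changes, the acetyl member's reaction energy shifts by +5.1 kcal/mol, the phenyl member's by +5.0 kcal/mol; that takes the difference from -3.7 kcal/mol to -3.8 kcal/mol: a change of 0.1 kcal/mol. The count for this class covers 132 pairs built from 150 reactions: the median shift of a reaction energy is 5.4 kcal/mol in size, the median change of a difference 0.2 kcal/mol; eight in ten differences change by 0.4 kcal/mol or less; for the 92 pairs that can be ranked in electronic energy, the ranking in the zero-point-corrected energy is the same in 87, reversed in none and too close to call in 5; that count includes this pair. For one more pair from the class, take the difference as it stands in electronic energy and use that value in the zero-point-corrected energy: eight pairs out of ten stay within 0.4 kcal/mol; of the 92 ranked pairs the ranking survives in 87; the 0.2 kcal/mol of a difference compares with 5.4 kcal/mol for a reaction energy on its own: at least double; the counts compare one setting with the other and give no verdict on the harmonic treatment. In this pair the difference changes by 0.1 kcal/mol, within the rule's 0.4 kcal/mol; and the phenyl member keeps the lower reaction energy from electronic energy to the zero-point-corrected energy.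

How often such an estimate holds was counted on some computed cases of the class; for further cases it may hold less often.

B3LYP-D3(BJ)/def2-SVP puts the electronic reaction energies too high: on the same geometries ωB97M-V/def2-TZVP gives -34.0 kcal/mol for the acetyl member and -38.3 kcal/mol for the phenyl member.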